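`[H]/[N:6]=[C:2](\C)[C:9](=C)[C:8](C)=O`

Question: in a series of four acyl shifts from carbon to nitrogen that differ only in the group on N6, how do the barriers order, and which other quantity goes along with them?

Start with what stands on the reacting atoms as drawn. In the hydrogen member, `[H]/[N:6]=[C:2](\C)[C:9](=C)[C:8](C)=O`, C8 is the carbonyl carbon of an acetyl group and is bonded to C9. C9 also carries a terminal methylene group through a double bond, and it is joined to C2. C2 bears a methyl group and is doubly bonded to N6. The whole change reads `[H]/[N:6]=[C:2](\C)[C:9](=C)[C:8](C)=O>>C=[C:9]=[C:2](C)[NH:6][C:8](C)=O`. The new bond C8-N6 forms, and C8-C9 breaks. C9-C2 rises to a double bond, so the product holds an allene unit, and C2-N6 drops to a single bond, so the nitrogen ends as an amide nitrogen. The reacting atoms C8, C9, C2 and N6 form a ring of four atoms at the transition state, and this holds for each of the four members.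

What differs sits directly on N6, the atom that takes up the acetyl group. The hydrogen member has a hydrogen atom there. The methyl member, `C=[C:9]([C:8](C)=O)/[C:2](C)=[N:6]/C`, has a carbon atom on N6. The amino member, `C=[C:9]([C:8](C)=O)/[C:2](C)=[N:6]/N`, and the hydroxy member, `C=[C:9]([C:8](C)=O)/[C:2](C)=[N:6]/O`, each have an atom with lone pairs on N6, a nitrogen in one and an oxygen in the other. The products are `C=C=C(C)N(C)C(C)=O`, `C=C=C(C)N(N)C(C)=O` and `C=C=C(C)N(O)C(C)=O`, each with the varied group still on the acylated nitrogen.

From the structures alone, a forecaster reasoned that the barrier would depend mainly on how available the lone pair on N6 is for attack on the carbonyl carbon. The forecaster thought that the neighbouring nitrogen lone pair of the amino group would push electron density onto N6, and it reasoned that this member should therefore have the easiest attack. The forecaster judged that the methyl group would be a mild donor, and it expected this member to come second despite some cost of placing the group beside the acetyl methyl group in the four-membered arrangement. With hydrogen the forecaster assumed no donation, so it expected this member to come third. The forecaster argued that the electronegative oxygen of the hydroxy group would pull density from N6, and it expected this member to have the hardest attack of the four.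

For the energies a convention is needed: the level is ωB97M-V/def2-TZVP//B3LYP-D3(BJ)/def2-SVP in the gas phase and the energies are given in electronic energy, unless something else is named; a barrier is counted from the minimum at the reactant end of the path. On the ranking of the four members, the blind forecast that the barriers would rise in the order the amino member, the methyl member, the hydrogen member and the hydroxy member does not hold: in rising order of the barrier in electronic energy above the minimum at the reactant end of the path at ωB97M-V/def2-TZVP//B3LYP-D3(BJ)/def2-SVP in the gas phase: the methyl member, 45.7 kcal/mol; the amino member, 51.6 kcal/mol, and the hydrogen member, 51.7 kcal/mol, about the same; the hydroxy member, 57.7 kcal/mol. The spread across the series comes out as a range of 12.0 kcal/mol between the lowest and the highest value of the barrier in electronic energy above the minimum at the reactant end of the path at ωB97M-V/def2-TZVP//B3LYP-D3(BJ)/def2-SVP in the gas phase in the series.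

Now the reaction energies. The calculation places the four members as follows, in rising order of the reaction energy in electronic energy between the minima at the two ends of the path at ωB97M-V/def2-TZVP//B3LYP-D3(BJ)/def2-SVP in the gas phase: the methyl member, 5.1 kcal/mol; the hydrogen member, 6.6 kcal/mol; the amino member, 11.2 kcal/mol; the hydroxy member, 15.7 kcal/mol.

Does the reaction energy go along with the barrier here?

Among the four members, in every pair that differs in both, the lower barrier in electronic energy above the minimum at the reactant end of the path at ωB97M-V/def2-TZVP//B3LYP-D3(BJ)/def2-SVP in the gas phase goes with the lower reaction energy between the minima at the two ends of the path.

Next, how far have the two bonds come at the saddle point? To speak of that, the bond orders are of Wiberg's kind, in the IAO basis, at B3LYP-D3(BJ)/def2-SVP. In the hydrogen member, C8-N6 has covered 66% of the way to its product bond order at the transition state of the hydrogen member, and C8-C9 has covered 53% of the way to its product bond order. In the hydroxy member, C8-N6 has covered 67% of the way to its product bond order at the transition state of the hydroxy member, and C8-C9 has covered 54% of the way to its product bond order. For the mean of the two bonds in the methyl member, the two forming and breaking bonds have made 60% of their change in bond order on average at the transition state of the methyl member, and for the amino member, the two forming and breaking bonds have made 59% of their change in bond order on average at the transition state of the amino member. On the position along the path, the transition state of the hydrogen member is central and the transition state of the amino member is central. For the other two, the transition state of the methyl member is late and the transition state of the hydroxy member is late. How evenly do the bonds change? The computed bond orders yield a synchronicity of 0.89 at the transition state of the hydrogen member and a synchronicity of 0.90 at the transition state of the methyl member. The remaining two members show a synchronicity of 0.90 at the transition state of the amino member and a synchronicity of 0.89 at the transition state of the hydroxy member.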